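Notes for later. Start with the groups around the reacting atoms, reading the labelled drawing: `O=C1CC/[N+:2](=[CH:5]/C2CCC2)[N-:6]1.[CH2:3]=[O:8]>>O=C1CC[N:2]2[C@H:5](C3CCC3)[O:8][CH2:3][N:6]12`. C5 carries a cyclobutyl group and one hydrogen, and a double bond joins it to N2, which has the formal positive charge. N2 is bonded to N6, which has the formal negative charge. N6 sits directly on the ring carbonyl carbon, and N2 sits on a ring methylene group. The starting ring is five-membered, with a carbonyl carbon and two methylene groups in it. The other partner is formaldehyde: C3 carries two hydrogens and a double bond to O8, and nothing else.

As drawn, from left to right, this step is a 1,3-dipolar cycloaddition of an azomethine imine to a carbonyl group.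

Two bonds form: C5-O8 and N6-C3. C5-N2 drops to a single bond, and O8-C3 drops to a single bond. In the drawn product C5 holds the cyclobutyl group, one hydrogen, N2 and O8, and C3 is a methylene group between O8 and N6. The drawn product has two five-membered rings that share one nitrogen-nitrogen bond, and it carries no formal charges.

Two conventions to pin down now. What follows is electronic energy at B3LYP-D3(BJ)/def2-SVP in the gas phase, with each barrier counted from the complex of the two partners, wherever nothing else is named. Also, by bond order is meant the Wiberg bond order in the IAO basis.

The atoms to watch are C5 and O8, and N6 and C3. 1% of the way along the stretch of the path in which the bonds change, the electronic energy at B3LYP-D3(BJ)/def2-SVP in the gas phase lies 1.7 kcal/mol above the complex of the two partners; C5-O8 measures 2.66 Å (bond order 0.04), N6-C3 measures 2.41 Å (0.13).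

Where does the transition state lie? The transition state comes at 55% of the stretch of the path in which the bonds change. And how far have C5-O8 and N6-C3 come at that point? 55% of the way along the stretch of the path in which the bonds change, the electronic energy at B3LYP-D3(BJ)/def2-SVP in the gas phase lies 11.1 kcal/mol above the complex of the two partners; C5-O8 measures 2.05 Å (bond order 0.31), N6-C3 measures 1.87 Å (0.53). Judged by how far the bond changes have come at the transition state, 42% on average (under 40% early, over 60% late), the transition state is central; the per cent of the stretch says where it lies on the way, which is another measure.

How high is the barrier? The climb comes out as an 11.1 kcal/mol barrier above the complex of the two partners, in electronic energy at B3LYP-D3(BJ)/def2-SVP in the gas phase. Beside it stands a 10.0 kcal/mol barrier above the complex of the two partners, in electronic energy at ωB97M-V/def2-TZVP//B3LYP-D3(BJ)/def2-SVP in the gas phase. The path has a single stage.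

How do C5-O8 and N6-C3 stand beyond the transition state? 76% of the way along the stretch of the path in which the bonds change, the electronic energy at B3LYP-D3(BJ)/def2-SVP in the gas phase lies 4.5 kcal/mol above the complex of the two partners; C5-O8 measures 1.79 Å (bond order 0.61), N6-C3 measures 1.64 Å (0.79). From the point at 76% of that stretch the energy has 20.5 kcal/mol yet to fall to the minimum at the product end of the path. The step has a reaction energy that comes to -16.0 kcal/mol between the minima at the two ends of the path, in electronic energy at B3LYP-D3(BJ)/def2-SVP in the gas phase.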